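Reading `CO[c:7]1o[cH:2][cH:3][cH:8]1` first: C7 carries the methoxy group and sits next to the ring oxygen, C2 is the ring CH on the other side of that oxygen, and C8 and C3 are the two ring CH atoms between them. In `Fc1cccc(C[CH:5]=[O:1])c1`, C5 is the aldehyde carbon, double-bonded to O1 and joined through a methylene to the fluorophenyl ring.

The step as drawn: `CO[c:7]1o[cH:2][cH:3][cH:8]1.Fc1cccc(C[CH:5]=[O:1])c1>>CO[C@@:7]12O[C@@H:2]([CH:3]=[CH:8]1)[O:1][C@H:5]2Cc1cccc(F)c1`.

As drawn, from left to right, this step is a hetero-Diels-Alder reaction of a diene with a heterodienophile.

Two bonds form, C7-C5 and C2-O1. C8-C3 rises to a double bond, while C7-C8, C3-C2 and C5-O1 each drop to a single bond. The reacting atoms make a ring of six atoms at the transition state, and the path is endo.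

The forecaster reasoned that the methoxy group on C7 would make the furan a much better diene. It thought the pairing here, C2 with O1 and C7 with C5, would offer weaker electronic complementarity. The forecaster reasoned that an aldehyde without activation would be a sluggish dienophile and that the furan would resist giving up its delocalization.

For the energy of the whole step, the forecaster reasoned that losing the furan delocalization and the carbonyl pi bond would cost much, and that two new sigma bonds would pay that back. It thought C2 and C7, each ending up with two oxygens, would gain some extra stabilization. The forecaster assumed that the bicyclic frame would take back part of that gain.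

Unless something else is named, an energy here is an electronic energy at ωB97M-V/def2-TZVP on geometries from B3LYP-D3(BJ)/def2-SVP in the gas phase and a barrier is counted from the separated molecules.

For this saddle point the calculation finds a 23.6 kcal/mol barrier at ωB97M-V/def2-TZVP//B3LYP-D3(BJ)/def2-SVP in the gas phase, in electronic energy, above the separated molecules.

The blind forecast of 28.0 kcal/mol for the barrier in electronic energy above the separated molecules at ωB97M-V/def2-TZVP//B3LYP-D3(BJ)/def2-SVP in the gas phase lies 4.4 kcal/mol over the calculated value.

Now the other starting point, the complex the two partners form. The same saddle point carries a 30.6 kcal/mol barrier at ωB97M-V/def2-TZVP//B3LYP-D3(BJ)/def2-SVP in the gas phase, in electronic energy, above the complex of the two partners. Note to self: write down the zero every time I quote this barrier.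

The two starting points also lie apart on the raw geometry-level energies: counted from the complex of the two partners the barrier in electronic energy at B3LYP-D3(BJ)/def2-SVP in the gas phase is 9.3 kcal/mol higher than counted from the separated molecules. Keep basis-set superposition in mind: with a double-zeta basis, partners that sit close use each other's basis functions, so the complex and the saddle point both come out a few kcal/mol too low relative to the separated molecules.

Next, the same structures at other levels.

Level after level on the same structures (the saddle point and the minima on both sides, from B3LYP-D3(BJ)/def2-SVP), the barrier in electronic energy above the separated molecules in the gas phase reads 20.9 kcal/mol at B3LYP-D3(BJ)/def2-SVP, 25.1 kcal/mol at B3LYP-D3(BJ)/def2-TZVP, 25.0 kcal/mol at M06-2X/def2-TZVP and 23.6 kcal/mol at ωB97M-V/def2-TZVP.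

Two of those readings I want as shifts.

Set against B3LYP-D3(BJ)/def2-SVP, B3LYP-D3(BJ)/def2-TZVP//B3LYP-D3(BJ)/def2-SVP raises the barrier, counted from the separated molecules, by 4.2 kcal/mol; both barriers are in electronic energy in the gas phase.

The second belongs right beside it.

Set against B3LYP-D3(BJ)/def2-SVP, M06-2X/def2-TZVP//B3LYP-D3(BJ)/def2-SVP raises the barrier, counted from the separated molecules, by 4.1 kcal/mol; both barriers are in electronic energy in the gas phase.

Now where the step leads. The step ends with a reaction energy of -2.4 kcal/mol at ωB97M-V/def2-TZVP//B3LYP-D3(BJ)/def2-SVP in the gas phase, in electronic energy, between the separate, relaxed molecules of the two sides.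

The blind forecast of -6.0 kcal/mol for the reaction energy in electronic energy between the separate, relaxed molecules of the two sides at ωB97M-V/def2-TZVP//B3LYP-D3(BJ)/def2-SVP in the gas phase lies 3.6 kcal/mol under the calculated value.

The path closes on a reaction energy of 4.8 kcal/mol at ωB97M-V/def2-TZVP//B3LYP-D3(BJ)/def2-SVP in the gas phase, in electronic energy, between the minima at the two ends of the path.

The same minima also carry a reaction energy of 11.3 kcal/mol at B3LYP-D3(BJ)/def2-SVP in the gas phase, in electronic energy, between the minima at the two ends of the path.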